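Let us put `[H]/[N:5]=[C:7](\[C-:8]=C)[C:9](=[CH2:2])[CH2+:4]` on the board and read what sits where. C7 is the hub of one part: it carries the imine nitrogen N5, which bears a hydrogen, and it is joined to C8, a carbon drawn with a negative formal charge that holds a terminal methylene group by a double bond. The third neighbour of C7 is C9. C9 in turn is drawn with a double bond to the methylene carbon C2 and a single bond to C4, a methylene carbon drawn with a positive formal charge. So we have a formal anion on one side of the C7-C9 link and a formal cation on the other side.

Now the products, `C=[C:8]=[C:7]=[NH:5]` and `[CH2:2]=[C:9]=[CH2:4]`. The molecule comes apart into two cumulated chains. One bond breaks, C7-C9, and no bond forms. In the drawing, C7-C8 rises to a double bond, and C4-C9 rises to a double bond as well. The bond between N5 and C7 and the bond between C2 and C9 are drawn double on both sides of the arrow, so we leave them as drawn.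

What do we want to know as we walk the path? How long is the breaking bond at the top, and what remains of it there? Where along the path does the top lie? How high is it? And what is left of the link between the two chains at the product end?

We need two conventions on the board. For the bonding, the bond orders are of Wiberg's kind, in the IAO basis. For the energies, energies are given in electronic energy at B3LYP-D3(BJ)/def2-SVP in the gas phase, unless something else is named, and a barrier is counted from the minimum at the reactant end of the path.

We begin the walk with the shape of the profile: the path runs in one stage. There is one link to watch, the one between C7 and C9, so we go to the top of the profile and look at its length and its order. In the calculation, at 45% of the stretch of the path in which the bonds change the electronic energy at B3LYP-D3(BJ)/def2-SVP in the gas phase is 13.2 kcal/mol above the minimum at the reactant end of the path, with C7-C9 at 1.83 Å (bond order 0.48). As for the location of the saddle point, the transition state comes at 45% of the stretch of the path in which the bonds change, and judged by how far the bond changes have come, the transition state is central.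

How high is the climb, then? On the path itself we have a barrier in electronic energy above the minimum at the reactant end of the path at B3LYP-D3(BJ)/def2-SVP in the gas phase that comes to 13.2 kcal/mol. Right beside it we write the single-point value on the same geometries, a barrier in electronic energy above the minimum at the reactant end of the path at ωB97M-V/def2-TZVP//B3LYP-D3(BJ)/def2-SVP in the gas phase that comes to 7.4 kcal/mol.

From the top we move on toward the product end. The thing to look at there is again the distance between C7 and C9, and what bond order the two carbons still share, now that each belongs to its own cumulated chain. The energy against the starting minimum is the other entry we want. Near the end of the walk, at 97% of the stretch of the path in which the bonds change the electronic energy at B3LYP-D3(BJ)/def2-SVP in the gas phase is 3.9 kcal/mol below the minimum at the reactant end of the path, with C7-C9 at 2.38 Å (bond order 0.05).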